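Let us begin with the bonds. On the board we have `N#C[C:9]1=[CH:7][CH:4]=[CH:5]C1` and `COC[C:6](C)=[S:3]`, and C6 and S3 each have to take a new bond to an end of the diene, C9 or C5. Nothing breaks outright. C6-S3 drops to a single bond, C9-C7 and C4-C5 each drop to a single bond, and C7-C4 rises to a double bond. Let us also read the substituents off the drawing. The cyano group stands on C9, and C5 carries a hydrogen. C6 carries a methyl group and a methoxymethyl group. The diene ring has five atoms, and its methylene links C5 to C9.

That gives us a fork with two pairings. One pairing is drawn as `N#C[C:9]1=[CH:7][CH:4]=[CH:5]C1.COC[C:6](C)=[S:3]>>COC[C@:6]1(C)[C@:9]2(C#N)C[C@@H:5]([CH:4]=[CH:7]2)[S:3]1`: C9-C6 forms and C5-S3 closes. The other is drawn as `N#C[C:9]1=[CH:7][CH:4]=[CH:5]C1.COC[C:6](C)=[S:3]>>COC[C@@:6]1(C)[C@H:5]2C[C@:9](C#N)([CH:7]=[CH:4]2)[S:3]1`: C5-C6 forms and C9-S3 closes. Each pairing can run endo or exo, and each path takes its name from that word and from the end of the diene that receives the sulfur. We have four paths on the board, and in each of them the reacting atoms form a ring of six atoms.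

One convention for the board: bond orders are Wiberg bond orders in the IAO basis, at B3LYP-D3(BJ)/def2-SVP. Now three questions stand open. How long are the two new bonds at each transition state, and how far have they come? How high is each barrier? And what reaction energy does each path come to?

We begin with the exo form of the C9-C6 pairing. In the calculation the saddle point shows 2.35 Å for C9-C6 and 2.37 Å for C5-S3 at the transition state of the exo sulfur at less-substituted end path. There, C9-C6 has made 34% of its change in bond order, and C5-S3 has made 44% of its change in bond order.

Then we take the exo form of the C5-C6 pairing. The optimised structure has 2.16 Å for C5-C6 and 2.56 Å for C9-S3 at the transition state of the exo sulfur at more-substituted end path. Here C5-C6 has made 42% of its change in bond order, and C9-S3 has made 33% of its change in bond order.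

Now we keep that pairing and turn to its endo form. Its saddle point has 2.16 Å for C5-C6 and 2.58 Å for C9-S3 at the transition state of the endo sulfur at more-substituted end path. Here C5-C6 has made 42% of its change in bond order, and C9-S3 has made 32% of its change in bond order.

Then comes the endo form of the C9-C6 pairing. We find 2.34 Å for C9-C6 and 2.39 Å for C5-S3 at the transition state of the endo sulfur at less-substituted end path. Here C9-C6 has made 35% of its change in bond order, and C5-S3 has made 42% of its change in bond order.

Where do these saddle points stand on their paths? The transition state is early in all four paths.

Now we come to the heights. What follows is electronic energy at ωB97M-V/def2-TZVP on geometries from B3LYP-D3(BJ)/def2-SVP in the gas phase, with each barrier counted from the separated molecules, wherever nothing else is named. In the calculation, in rising order of the barrier in electronic energy above the separated molecules at ωB97M-V/def2-TZVP//B3LYP-D3(BJ)/def2-SVP in the gas phase: the endo sulfur at less-substituted end path, 8.3 kcal/mol; the endo sulfur at more-substituted end path, 9.6 kcal/mol, and the exo sulfur at less-substituted end path, 9.9 kcal/mol, and the exo sulfur at more-substituted end path, 10.2 kcal/mol, about the same.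

Let us set the two endo forms side by side: the barrier in electronic energy above the separated molecules at ωB97M-V/def2-TZVP//B3LYP-D3(BJ)/def2-SVP in the gas phase of the endo sulfur at more-substituted end path lies 1.3 kcal/mol above that of the endo sulfur at less-substituted end path. The endo sulfur at less-substituted end path is favoured over the endo sulfur at more-substituted end path, of the paths computed. Within the C9-C6 pairing, the barrier in electronic energy above the separated molecules at ωB97M-V/def2-TZVP//B3LYP-D3(BJ)/def2-SVP in the gas phase of the exo sulfur at less-substituted end path lies 1.6 kcal/mol above that of the endo sulfur at less-substituted end path. Across the pairings, the barrier in electronic energy above the separated molecules at ωB97M-V/def2-TZVP//B3LYP-D3(BJ)/def2-SVP in the gas phase of the exo sulfur at more-substituted end path lies 1.9 kcal/mol above that of the endo sulfur at less-substituted end path.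

That leaves the products on the board. The product `COC[C@@]1(C)S[C@@H]2C=C[C@@]1(C#N)C2` comes with a reaction energy on the exo sulfur at less-substituted end path of -26.8 kcal/mol in electronic energy between the separate, relaxed molecules of the two sides at ωB97M-V/def2-TZVP//B3LYP-D3(BJ)/def2-SVP in the gas phase. Next, `COC[C@]1(C)S[C@@]2(C#N)C=C[C@@H]1C2` has a reaction energy on the exo sulfur at more-substituted end path of -25.8 kcal/mol in electronic energy between the separate, relaxed molecules of the two sides at ωB97M-V/def2-TZVP//B3LYP-D3(BJ)/def2-SVP in the gas phase. Then `COC[C@]1(C)S[C@]2(C#N)C=C[C@H]1C2` shows a reaction energy on the endo sulfur at more-substituted end path of -26.4 kcal/mol in electronic energy between the separate, relaxed molecules of the two sides at ωB97M-V/def2-TZVP//B3LYP-D3(BJ)/def2-SVP in the gas phase. For `COC[C@@]1(C)S[C@H]2C=C[C@]1(C#N)C2` we have a reaction energy on the endo sulfur at less-substituted end path of -27.6 kcal/mol in electronic energy between the separate, relaxed molecules of the two sides at ωB97M-V/def2-TZVP//B3LYP-D3(BJ)/def2-SVP in the gas phase.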